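`COc1ccc[c:6]([B-:8]2([N:4](C)[Cl:1])OCCO2)c1`

As drawn, B8 is a tetracoordinate, anionic boron. It holds the aryl carbon C6, the nitrogen N4 and both oxygens of a ring closed by a two-carbon bridge. N4 bears a methyl group and the chlorine Cl1. On the aryl ring the methoxy group stands meta to C6, with one ring carbon between them. The step as drawn is `COc1ccc[c:6]([B-:8]2([N:4](C)[Cl:1])OCCO2)c1>>COc1ccc[c:6]([N:4](C)[B:8]2OCCO2)c1.[Cl-:1]`. On the right, N4 holds C6, the methyl group and B8, the boron is tricoordinate, and chloride stands apart.

The step drawn here, read from left to right, is a shift of carbon from boron to nitrogen with loss of chloride.

Three bonds change: C6-N4 forms, C6-B8 breaks and N4-Cl1 breaks.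

The bond orders are of Wiberg's kind, in the IAO basis and the charges are IAO charges, at B3LYP-D3(BJ)/ma-def2-SVP (with p functions on hydrogen).

The forecaster reasoned that the anionic boron would be a good donor of the aryl group. It expected the nitrogen bearing chlorine to be the electrophilic site that receives the migrating carbon. The forecaster argued that the meta methoxy group could offer the ipso carbon only weak help, so the barrier should not be unusually low. It expected the methyl group on N4 to act as a spectator. The forecaster reasoned that the ring oxygens would keep boron poor enough in electrons to release the aryl group readily, a mistaken premise, since an electron-poor boron holds its aryl group more tightly. The forecaster judged chloride a decent leaving group. The forecaster concluded with one firm figure for the barrier.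

For the saddle point, the forecaster pictured C6 bridging B8 and N4. The departure of chlorine should drive the process, with bonding between carbon and nitrogen still in its infancy. The forecaster expected C6-B8 to be only moderately stretched and C6-N4 to be still long. It reasoned that a small stretch of C6-B8 would cost more bond order than the incipient C6-N4 contact would have gained, so that C6-B8 should be the bond further along.

The calculation starts from C6-B8 measuring 1.64 Å at the reactant end of the path and N4-Cl1 measuring 1.82 Å. The saddle point, with a single imaginary frequency of 363i cm-1, has 2.19 Å for C6-N4 and 1.73 Å for C6-B8 and 2.40 Å for N4-Cl1 at the transition state. For the forming bond, the forecast of 2.05 Å for C6-N4 was 0.14 Å too short, which counts as a hit. The forecast of 1.78 Å for C6-B8 was 0.05 Å too long, which counts as a hit. The new bond ends up with C6-N4 measuring 1.41 Å at the product end of the path.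

How far has each bond come? The saddle point has C6-N4 with a bond order of 0.26 at the transition state, C6-B8 with a bond order of 0.63 and N4-Cl1 with a bond order of 0.38. C6-N4 stands at 23% of its change in bond order, C6-B8 stands at 26% of its change in bond order and N4-Cl1 stands at 59% of its change in bond order. The blind forecast that C6-B8 would be further along than C6-N4 at the transition state stays open: the calculation does not settle it. At the transition state, N4-Cl1 is further along than C6-B8, and at the transition state, C6-N4 is less advanced than N4-Cl1.

Where between the two ends does this structure lie? On average the three forming and breaking bonds stand at 36% of their change in bond order at the transition state, and this is an early transition state. The path runs in one stage.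

Which atoms carry the change in charge? The calculation starts with Cl1 with a charge of -0.13 e at the reactant end of the path and arrives at Cl1 with a charge of -0.65 e at the transition state. The nitrogen goes from N4 with a charge of -0.35 e at the reactant end of the path to N4 with a charge of -0.21 e at the transition state.

How high is the climb? The level is ωB97M-V/def2-TZVP//B3LYP-D3(BJ)/ma-def2-SVP (with p functions on hydrogen) in a conductor-like polarizable continuum model of tetrahydrofuran, the energies are given in enthalpy and a barrier is counted from the minimum at the reactant end of the path, unless something else is named; the geometries were optimised in that medium too. Level after level on the same structures (the saddle point and the minima on both sides, from B3LYP-D3(BJ)/ma-def2-SVP (with p functions on hydrogen)), the barrier in enthalpy above the minimum at the reactant end of the path in a conductor-like polarizable continuum model of tetrahydrofuran reads 9.9 kcal/mol at B3LYP-D3(BJ)/ma-def2-SVP (with p functions on hydrogen), 12.5 kcal/mol at B3LYP-D3(BJ)/def2-TZVP, 21.0 kcal/mol at M06-2X/def2-TZVP, 16.4 kcal/mol at PBE0-D3(BJ)/def2-TZVP and 20.1 kcal/mol at ωB97M-V/def2-TZVP. On the height itself, the blind forecast of 13.0 kcal/mol for the barrier in enthalpy above the minimum at the reactant end of the path at ωB97M-V/def2-TZVP//B3LYP-D3(BJ)/ma-def2-SVP (with p functions on hydrogen) in a conductor-like polarizable continuum model of tetrahydrofuran was 7.1 kcal/mol too low. The step closes with a -65.1 kcal/mol reaction energy at ωB97M-V/def2-TZVP//B3LYP-D3(BJ)/ma-def2-SVP (with p functions on hydrogen) in a conductor-like polarizable continuum model of tetrahydrofuran, in enthalpy, between the minima at the two ends of the path.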